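The question is how the ring in `CC(C)C[CH2:7][c:6]1[n:8][o:2][c:1](=O)[o:3]1>>CC(C)C[CH2:7][N:8]=[C:6]=[O:3].O=[C:1]=[O:2]` comes apart: how high the barrier stands, how long the changing bonds are at the transition state, and where that transition state lies on the path.

The forecaster pictured one fragmentation of the ring in which the alkyl carbon C7 should migrate from C6 to N8. It reasoned that the weak nitrogen-oxygen bond should give way and that C7 should begin to bridge C6 and N8 before the leaving group was gone.

The drawn structures give the frame for that thought. C6, N8, O2, C1 and O3 make up a five-membered ring. C6 carries the branched alkyl chain through C7, and C1 carries the carbonyl oxygen outside the ring. O2 links N8 to C1, and O3 links C1 back to C6. On the product side C7 stands on N8, C6 lies between N8 and O3 in the isocyanate, and C1 departs with O2 and its carbonyl oxygen as carbon dioxide. C7-N8 forms, and C7-C6, N8-O2 and C1-O3 break. As drawn, from left to right, this step is a loss of carbon dioxide from a dioxazolone to an isocyanate (the Lossen type).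

The forecaster judged that a primary alkyl group would migrate reluctantly since it would lack aryl or heteroatom stabilisation. A barrier of the kind met in uncatalysed thermal rearrangements was expected. The forecaster pictured C7 roughly midway between C6 and N8 at the transition state. C7-C6 should be stretched beyond a normal single bond but not yet lost, and C7-N8 should still be long. The forecaster reasoned that bond breaking and bond forming would both be partial and that the carbon dioxide would only be starting to depart. It concluded that the transition state should be central.

Now to the calculation. What follows is electronic energy at ωB97X-D/def2-TZVP on geometries from B3LYP-D3(BJ)/def2-SVP in the gas phase wherever nothing else is named, with each barrier counted from the reactant at its lowest located minimum. The path runs in one stage. For the overall step the calculation gives a reaction energy in electronic energy between the separate, relaxed molecules of the two sides at ωB97X-D/def2-TZVP//B3LYP-D3(BJ)/def2-SVP in the gas phase that comes to -39.6 kcal/mol. The height of the climb comes next. Keeping the structures of the saddle point and of the minima on both sides as B3LYP-D3(BJ)/def2-SVP gave them, the barrier in electronic energy above the reactant at its lowest located minimum in the gas phase is 39.2 kcal/mol at B3LYP-D3(BJ)/def2-SVP, 39.1 kcal/mol at B3LYP-D3(BJ)/6-31G(d), 43.2 kcal/mol at ωB97M-V/def2-TZVP, 46.6 kcal/mol at ωB97X-D/def2-SVP and 44.2 kcal/mol at ωB97X-D/def2-TZVP. The blind forecast of 33.0 kcal/mol for the barrier in electronic energy above the reactant at its lowest located minimum at ωB97X-D/def2-TZVP//B3LYP-D3(BJ)/def2-SVP in the gas phase was 11.2 kcal/mol too low.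

Going from the gas phase to a conductor-like polarizable continuum model of acetonitrile at B3LYP-D3(BJ)/def2-SVP, in electronic energy, raises the barrier, counted from the reactant at its lowest located minimum, by 1.1 kcal/mol. Going from the gas phase to a conductor-like polarizable continuum model of toluene at B3LYP-D3(BJ)/def2-SVP, in electronic energy, moves the barrier, counted from the reactant at its lowest located minimum, by 0.6 kcal/mol, which counts as about the same.

The geometry of the migration is the next matter. The new bond ends up as C7-N8 at 1.44 Å at the product end of the path. The optimised structure of the saddle point has C7-N8 at 2.20 Å at the transition state. The forecast of 2.15 Å for C7-N8 was 0.05 Å too short, which counts as a hit. The bond to the ring carbon starts out as C7-C6 at 1.48 Å at the reactant end of the path, and the geometry then shows C7-C6 at 1.57 Å at the transition state. The forecast of 1.85 Å for C7-C6 was 0.28 Å too long.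

The two ring bonds come next. They start out as N8-O2 at 1.41 Å at the reactant end of the path and C1-O3 at 1.38 Å. The geometry then shows N8-O2 at 1.94 Å at the transition state and C1-O3 at 2.19 Å.

To say how far each bond has come, the electronic structure is needed. The bond orders are of Wiberg's kind, in the IAO basis and the charges are IAO charges, at B3LYP-D3(BJ)/def2-SVP. The calculation has a bond order of 0.15 for C7-N8 at the transition state and a bond order of 0.82 for C7-C6, beside a bond order of 0.34 for N8-O2 and a bond order of 0.17 for C1-O3. Two further bonds appear as a bond order of 1.51 for C6-O3 and a bond order of 1.69 for O2-C1. Among the charges, the calculation sets O3 with a charge of -0.30 e at the reactant end of the path beside O3 with a charge of -0.49 e at the transition state. For the other ring oxygen it sets O2 with a charge of -0.22 e at the reactant end of the path beside O2 with a charge of -0.30 e at the transition state.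

The progress of each bond places the saddle point on the path. C7-N8 has made 14% of its change in bond order, and C7-C6 has made 20% of its change in bond order. N8-O2 has made 66% of its change in bond order, and C1-O3 has made 83% of its change in bond order. The departure of the carbon dioxide is thus further along than the forecaster expected. On average the four forming and breaking bonds stand at 46% of their change in bond order, with a synchronicity of 0.58 at the transition state. The blind forecast that the transition state would be central holds: this is a central transition state.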